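The question is how high the barrier is for joining nitrous oxide to this aryl alkyne, and what the quoted number depends on.

The alkyne `Fc1ccccc1[C:9]#[CH:4]` bears a phenyl ring on C9, with a fluorine atom on the ring carbon next to the attachment, and C4 carries only a hydrogen. The partner `[N-:8]=[N+:6]=[O:1]` has O1 at one end and N8 at the other, with N6 between them. The reaction as drawn is `[N-:8]=[N+:6]=[O:1].Fc1ccccc1[C:9]#[CH:4]>>Fc1ccccc1-[c:9]1[o:1][n:6][n:8][cH:4]1`. As drawn, from left to right, this step is a 1,3-dipolar cycloaddition of nitrous oxide to an alkyne. The new bonds are O1-C9 and N8-C4, and the atoms O1, N6, N8, C4 and C9 make up the ring of the product.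

The forecaster reasoned that nitrous oxide is a poor dipole with frontier orbitals far from those of a simple alkyne. It thought that the transition state must pay to bend the linear dipole and to bend the alkyne at its carbons. The forecaster reasoned that two pi bonds are traded for two new sigma bonds. It reasoned that the weak dipole should release energy on entering a ring, and that the product ring should gain conjugation with the fluorophenyl group. Both points should make the reaction give off energy.

Now the number itself. For the energies that follow, the level is ωB97M-V/def2-TZVP//B3LYP-D3(BJ)/def2-SVP in the gas phase, the energies are given in electronic energy and a barrier is counted from the separated molecules, unless something else is named. The calculation finds a barrier that comes to 29.3 kcal/mol in electronic energy above the separated molecules at ωB97M-V/def2-TZVP//B3LYP-D3(BJ)/def2-SVP in the gas phase. The blind forecast of 27.0 kcal/mol for the barrier in electronic energy above the separated molecules at ωB97M-V/def2-TZVP//B3LYP-D3(BJ)/def2-SVP in the gas phase was 2.3 kcal/mol too low.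

The separated molecules are one possible zero of the count. The second is the complex of the two partners at the reactant end of the path. Here the calculation arrives at a barrier that comes to 32.4 kcal/mol in electronic energy above the complex of the two partners at ωB97M-V/def2-TZVP//B3LYP-D3(BJ)/def2-SVP in the gas phase. The two zeros can also be compared on the geometry's own footing. Counted from the complex of the two partners the barrier in electronic energy at B3LYP-D3(BJ)/def2-SVP in the gas phase is 4.4 kcal/mol higher than counted from the separated molecules. One caution: in a basis of this size each partner borrows the other's basis functions once the two are close, which lowers the complex and the transition state by a few kcal/mol against the separated molecules (basis-set superposition).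

Next, hold the structures fixed and change the method. One set of structures, the saddle point and the minima on both sides as optimised at B3LYP-D3(BJ)/def2-SVP, gives a barrier in electronic energy above the separated molecules in the gas phase of 23.3 kcal/mol at B3LYP-D3(BJ)/def2-SVP, 26.3 kcal/mol at B3LYP-D3(BJ)/def2-TZVP, 27.7 kcal/mol at M06-2X/6-31G(d), 29.1 kcal/mol at ωB97X-D/6-311+G(d,p) and 29.3 kcal/mol at ωB97M-V/def2-TZVP. Three of these barriers can be set beside the entry that opens this list. From B3LYP-D3(BJ)/def2-SVP to B3LYP-D3(BJ)/def2-TZVP//B3LYP-D3(BJ)/def2-SVP the barrier, counted from the separated molecules, rises by 3.0 kcal/mol; both barriers are in electronic energy in the gas phase. Likewise, from B3LYP-D3(BJ)/def2-SVP to M06-2X/6-31G(d)//B3LYP-D3(BJ)/def2-SVP the barrier, counted from the separated molecules, rises by 4.4 kcal/mol; both barriers are in electronic energy in the gas phase. In the same way, from B3LYP-D3(BJ)/def2-SVP to ωB97X-D/6-311+G(d,p)//B3LYP-D3(BJ)/def2-SVP the barrier, counted from the separated molecules, rises by 5.8 kcal/mol; both barriers are in electronic energy in the gas phase.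

Last comes where the step leads, the ring `Fc1ccccc1-c1cnno1`. The step ends with a reaction energy that comes to -47.1 kcal/mol in electronic energy between the separate, relaxed molecules of the two sides at ωB97M-V/def2-TZVP//B3LYP-D3(BJ)/def2-SVP in the gas phase. The blind forecast of -46.0 kcal/mol for the reaction energy in electronic energy between the separate, relaxed molecules of the two sides at ωB97M-V/def2-TZVP//B3LYP-D3(BJ)/def2-SVP in the gas phase was 1.1 kcal/mol too high, which counts as a hit. The path itself shows a reaction energy that comes to -41.0 kcal/mol in electronic energy between the minima at the two ends of the path at ωB97M-V/def2-TZVP//B3LYP-D3(BJ)/def2-SVP in the gas phase. The same path also has a reaction energy that comes to -39.1 kcal/mol in electronic energy between the minima at the two ends of the path at B3LYP-D3(BJ)/def2-SVP in the gas phase.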